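`O=[C:1]1[O:8][CH2:7][C@@H:6]1Cl`

Question: how does the barrier for the loss of carbon dioxide from a four-membered ring change with the group on the ring carbon next to the carbonyl, and which other quantity changes along with it?

Every reactant carries its varied group on C6, the ring carbon bonded to the carbonyl carbon C1. The neighbour of C6 on the other side is C7, a methylene carbon, and C7 is bonded to the ring oxygen O8. O8 in turn is bonded to C1. The group therefore sits directly on a reacting atom, and C6 is the one stereocentre drawn in each reactant. The four reactants, in the order used here, are `O=C1OC[C@@H]1Cl` with a chloro group, `O=C1OC[C@@H]1c1ncco1` with an oxazol-2-yl group, `O=C1OC[C@H]1C(F)(F)F` with a trifluoromethyl group and `CN(C)C(=O)[C@H]1COC1=O` with a dimethylcarbamoyl group.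

The step has one form throughout, written here for the chloro member: `O=[C:1]1[O:8][CH2:7][C@@H:6]1Cl>>O=[C:1]=[O:8].Cl[CH:6]=[CH2:7]`. Two bonds break, C6-C1 and C7-O8. C6-C7 rises to a double bond, and O8-C1 rises to a double bond as well. The atoms C1 and O8 leave with the carbonyl oxygen as carbon dioxide, `O=C=O`. The atoms C6 and C7 stay behind as the alkene, which keeps the varied group on C6: `C=CCl`, `C=Cc1ncco1`, `C=CC(F)(F)F` and `C=CC(=O)N(C)C`. As drawn, the bonds inside the varied groups stay as they are.

The groups can be sorted by the atom that joins them to C6. The chloro group is joined through its chlorine atom, and the other three are joined through carbon. In the oxazol-2-yl group that carbon lies between the nitrogen and the oxygen of the oxazole ring. In the dimethylcarbamoyl group it is a carbonyl carbon, which also bears the nitrogen with its two methyl groups. In the trifluoromethyl group it bears three fluorine atoms and has single bonds alone. The oxazol-2-yl and dimethylcarbamoyl groups thus bring a multiple bond right next to C6, and the other two bring none.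

From these structures alone, a ranking of the four barriers could be attempted. The forecaster pictured a transition state in which the C6-C7 pair would be electron-poor and the new double bond would be partly formed. The forecaster expected that the dimethylcarbamoyl group would conjugate with that double bond and take up the charge developing on C6, and that this member should have the lowest barrier. The forecaster judged that the oxazol-2-yl ring would come second, on the mistaken premise that it should share its electrons less willingly than an amide carbonyl, which is in fact a π acceptor rather than a donor. It reasoned that the chloro group would offer a weak lone-pair interaction and would draw electron density from the carbon pair, and that it should stand third. The forecaster argued that the trifluoromethyl group would offer no conjugation and would destabilise the carbon pair most of all, so it should have the highest barrier of the four.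

As to the energies, energies are given in electronic energy at ωB97M-V/def2-TZVP//B3LYP-D3(BJ)/def2-SVP in the gas phase, unless something else is named, and a barrier is counted from the reactant at its lowest located minimum.

The blind forecast that the barriers would rise in the order the dimethylcarbamoyl member, the oxazol-2-yl member, the chloro member and the trifluoromethyl member does not hold: in rising order of the barrier in electronic energy above the reactant at its lowest located minimum at ωB97M-V/def2-TZVP//B3LYP-D3(BJ)/def2-SVP in the gas phase: the oxazol-2-yl member, 40.8 kcal/mol, and the dimethylcarbamoyl member, 41.1 kcal/mol, about the same; the trifluoromethyl member, 43.2 kcal/mol; the chloro member, 44.9 kcal/mol.

Those four values span a range of 4.1 kcal/mol between the lowest and the highest value of the barrier in electronic energy above the reactant at its lowest located minimum at ωB97M-V/def2-TZVP//B3LYP-D3(BJ)/def2-SVP in the gas phase in the series.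

Which quantity moves with these barriers can be asked of one quantity at a time, beginning with the energy of the whole step. In the calculation, in rising order of the reaction energy in electronic energy between the separate, relaxed molecules of the two sides at ωB97M-V/def2-TZVP//B3LYP-D3(BJ)/def2-SVP in the gas phase: the chloro member, -14.2 kcal/mol, and the oxazol-2-yl member, -14.0 kcal/mol, about the same; the trifluoromethyl member, -12.0 kcal/mol; the dimethylcarbamoyl member, -8.4 kcal/mol.

Does the reaction energy go along with the barrier here?

Among the four members, in three of the four pairs that differ in both, the lower barrier in electronic energy above the reactant at its lowest located minimum at ωB97M-V/def2-TZVP//B3LYP-D3(BJ)/def2-SVP in the gas phase goes with the higher reaction energy between the separate, relaxed molecules of the two sides, in the other one with the lower; in one further pair the barrier differs though the reaction energy does not.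

The next quantity is the C7-O8 distance at the transition state. The optimised structures have C7-O8 at 2.03 Å at the transition state of the chloro member and C7-O8 at 1.98 Å at the transition state of the oxazol-2-yl member. The remaining two members have C7-O8 at 2.00 Å at the transition state of the trifluoromethyl member and C7-O8 at 2.03 Å at the transition state of the dimethylcarbamoyl member.

Bond orders and charges come next, and bond orders are Wiberg bond orders in the IAO basis and charges are IAO charges, at B3LYP-D3(BJ)/def2-SVP. On average the two breaking bonds stand at 59% of their change in bond order at the transition state of the chloro member, and on average the two breaking bonds stand at 58% of their change in bond order at the transition state of the oxazol-2-yl member. On average the two breaking bonds stand at 60% of their change in bond order at the transition state of the trifluoromethyl member, and on average the two breaking bonds stand at 59% of their change in bond order at the transition state of the dimethylcarbamoyl member. The transition state is central in all four members.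

Two members also have a particular fact to add about the two breaking bonds. At the transition state of the chloro member, C7-O8 is further along than C6-C1, and at the transition state of the dimethylcarbamoyl member, C7-O8 is further along than C6-C1.

The evenness of the bond changes has its own measure. The calculation assigns a synchronicity of 0.84 at the transition state of the chloro member and a synchronicity of 0.90 at the transition state of the oxazol-2-yl member. Beside these stand a synchronicity of 0.89 at the transition state of the trifluoromethyl member and a synchronicity of 0.86 at the transition state of the dimethylcarbamoyl member.

The remaining quantity is the charge at the two ends of the breaking C6-C1 bond. The chloro member comes with -0.26 e on C6 at the transition state of the chloro member and 0.60 e on C1. The oxazol-2-yl member comes with -0.29 e on C6 at the transition state of the oxazol-2-yl member and 0.61 e on C1. For the trifluoromethyl member there are -0.32 e on C6 at the transition state of the trifluoromethyl member and 0.61 e on C1. For the dimethylcarbamoyl member there are -0.31 e on C6 at the transition state of the dimethylcarbamoyl member and 0.61 e on C1.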